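The bonds that have to be made in `C[N-:4][N+:5]#[C:1]C(F)(F)F.COC[CH:8]=[CH2:2]>>COC[C@@H:8]1[C:1](C(F)(F)F)=[N:5][N:4](C)[CH2:2]1` are C1-C8 and N4-C2. The step drawn here, read from left to right, is a 1,3-dipolar cycloaddition of a nitrile imine to an alkene. None has to be broken outright: what the drawing takes apart are multiple bonds. One molecule, `C[N-:4][N+:5]#[C:1]C(F)(F)F`, is the nitrile imine. Its reacting chain runs from N4, which carries the formal negative charge, through N5, which carries the formal positive charge, to C1, joined to N5 by a triple bond as drawn. N4 bears a methyl group and C1 a trifluoromethyl group. The other molecule, `[CH2:2]=[CH:8]COC`, is allyl methyl ether, an alkene whose double bond joins C8, which bears the methoxymethyl group, to C2, a terminal methylene. The product, `COC[C@H:8]1[CH2:2][N:4](C)[N:5]=[C:1]1C(F)(F)F`, is one neutral molecule, a pyrazoline with a ring of five atoms. In that ring the carbon end of the chain is bonded to the substituted alkene carbon, and the nitrogen end to the methylene carbon. C8-C2 drops to a single bond, and C1-N5, triple in the drawing of the reactant, is the double bond of the ring. The formal charges on N4 and N5 are gone. C8 is a stereocentre in the product, drawn with one configuration, and C2 is a ring methylene. The class is one in which two molecules become one; for both reaction energies the reactant side's energy is taken off the product side's: a difference between the separate, relaxed molecules of the two sides; the level is B3LYP-D3(BJ)/def2-SVP in the gas phase, for geometries and harmonic frequencies too; free energies are for ideal gases at 298.15 K, each species at 1 atm. The electronic reaction energy of this step, -71.8 kcal/mol, becomes -51.0 kcal/mol in free energy: the correction amounts to +20.8 kcal/mol. The entropy term alone comes to +16.9 kcal/mol: the product is one molecule where two moved and turned freely, and that motion is now vibration; the remaining +3.9 kcal/mol of the correction comes from zero-point energy and thermal enthalpy. Whatever the class, over 22,021 computed steps in which two molecules become one, the largest with 28 non-hydrogen atoms, +18.1 kcal/mol is the median correction, and from +16.1 kcal/mol to +19.7 kcal/mol lie four in five; so a step of no known class is estimated by its electronic reaction energy plus 18.1 kcal/mol, with 2.0 kcal/mol as the margin. That count is mostly of cycloadditions, though, and a whole class of any kind can lie outside its margin, often at about 15 kcal/mol. +19.0 kcal/mol is the median correction of 324 counted steps of this one class; four in five of them lie from +18.1 kcal/mol to +20.4 kcal/mol; this step lies over that range. The class's rule gives a further step's reaction energy in free energy as its electronic reaction energy plus 19.0 kcal/mol, give or take 1.4 kcal/mol, as far as that range reaches from the median; a margin here is on the correction alone, not on the reaction energy's own accuracy. For this step the coarser estimate is -53.7 kcal/mol, the computed value -51.0 kcal/mol: 2.7 kcal/mol away, outside the coarser rule's margin of 2.0 kcal/mol. By the class's median, -71.8 kcal/mol plus 19.0 kcal/mol, the estimate for this step is -52.8 kcal/mol: a gap of 1.8 kcal/mol to the computed -51.0 kcal/mol, outside the class's margin of 1.4 kcal/mol; on this step the class's rule is the closer of the two.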